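`O=C(C(F)(F)F)[C:5]1=[CH:3][C@H:2](c2ccccc2)[S:4](=O)(=O)[CH2:9]1>>O=C(C(F)(F)F)[C:5](/[CH:3]=[CH:2]\c1ccccc1)=[CH2:9].O=[S:4]=O`

`O=[N+]([O-])[C:5]1=[CH:3][C@H:2](c2ccccc2)[S:4](=O)(=O)[CH2:9]1>>O=[N+]([O-])[C:5](/[CH:3]=[CH:2]\c1ccccc1)=[CH2:9].O=[S:4]=O`

Read from left to right, both reactions drawn here are of one class: each is a cheletropic loss of sulfur dioxide from a 3-sulfolene to a diene.

The trifluoroacetyl member and the nitro member share one ring: a five-membered ring of four carbons and one sulfur. S4 carries two oxo oxygens and is bonded to C2 and C9; C2 bears the phenyl group and one hydrogen; C3 bears one hydrogen and is joined by a double bond to C5; C9 is a methylene carbon that closes the ring to C5. In both reactions two bonds break, C2-S4 and C9-S4, and S4 leaves with its two oxygens as sulfur dioxide. No new bond forms between atoms that were unbonded. Along the carbons, C2-C3 rises to a double bond, C5-C9 rises to a double bond, and C3-C5 drops to a single bond. The one group that changes stands on C5: a trifluoroacetyl group, attached through its carbonyl carbon, in the trifluoroacetyl member, and a nitro group, attached through its nitrogen, in the nitro member. C5 has no bond to sulfur; it is an atom of the ring double bond, and it is bonded to C9, which loses its bond to S4. In each product the group remains on C5, now an inner carbon of the diene, with C9 as its methylene end and C2 as the end that bears the phenyl group, drawn cis to C5 across C2-C3.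

One set of geometries, from B3LYP-D3(BJ)/def2-SVP, serves both kinds of energy, and the harmonic frequencies come from there too; a barrier means, for both members, the height above the reactant at its lowest located minimum; the barriers are told at B3LYP-D3(BJ)/def2-SVP, in the gas phase, all of them; no lower barrier is named where the two lie within 1.0 kcal/mol; a free energy here means 298.15 K and an ideal gas at 1 atm for every molecule.

In electronic energy the calculation gives 19.9 kcal/mol for the trifluoroacetyl member and 17.5 kcal/mol for the nitro member, a gap of 2.4 kcal/mol with the nitro member as the lower.

In free energy the barrier is 18.0 kcal/mol for the trifluoroacetyl member and 15.6 kcal/mol for the nitro member: the two lie 2.4 kcal/mol apart, and the nitro member has the lower barrier.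

With the change of the kind of energy the trifluoroacetyl member's barrier moves by -1.9 kcal/mol and the nitro member's by -1.9 kcal/mol: taken as the nitro member's barrier less the trifluoroacetyl member's, the gap is -2.4 kcal/mol before the change and after, no move to the tenth.

Among 397 counted pairs that 293 reactions of the class form, the sizes of the moves have these medians: 2.5 kcal/mol for a barrier, 0.4 kcal/mol for a gap; for eight of ten gaps the move is 1.2 kcal/mol or less; of the 225 pairs whose gap is called in electronic energy, the order is kept in free energy by 179, turned round by none and too close to call for 46; this pair is one of those counted.

With a further pair of the class in view, the gap in free energy is estimated as the gap in electronic energy, plus or minus 1.2 kcal/mol in eight cases of ten; a barrier by itself moves by 2.5 kcal/mol in the median, at least twice as far as a gap (0.4 kcal/mol); these numbers are on the change of the kind of energy alone, not on how true the harmonic treatment is.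

Worked on this pair: a move of 0.0 kcal/mol, within the 1.2 kcal/mol that eight of ten keep; the order of the two holds, with the nitro member the lower in electronic energy as in free energy.

How often such an estimate holds was counted on some computed cases of the class; for further cases it may hold less often.

The electronic barriers are better taken from ωB97M-V/def2-TZVP, which on the same geometries gives 35.4 kcal/mol for the trifluoroacetyl member and 32.9 kcal/mol for the nitro member.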